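`FC(F)(F)c1cc[c:6](=[O:8])[nH:3]c1.[OH2:4]`

Both reactions keep the same core: a six-membered ring with N3 bearing H3, C6 double-bonded to O8, and one water molecule as the other reactant. I write out the trifluoromethyl member: `FC(F)(F)c1cc[c:6](=[O:8])[nH:3]c1.[OH2:4]>>FC(F)(F)c1cc[c:6]([OH:8])[n:3]c1.[OH2:4]`. The methoxy member starts from `COc1ccc(=O)[nH]c1` and the same water.

I read the bonds off the drawing. H3-N3 breaks and H3-O4 forms. O4-H4 breaks and O8-H4 forms. C6-O8 drops to a single bond. So water takes one hydrogen from the ring nitrogen and hands another to the ring oxygen.

The one change is the group: trifluoromethyl in one member, methoxy in the other. No bond to the ring carbon that carries it forms or breaks. One ring carbon stands between that carbon and N3, and two stand between it and C6. So the group sits on no reacting atom and next to none.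

What does this change do to the barrier? What does it do to each of the four bonds? I need an energy now. The setting, unless another is named: electronic energy, ωB97M-V/def2-TZVP//B3LYP-D3(BJ)/ma-def2-SVP (with p functions on hydrogen), a conductor-like polarizable continuum model of water, with a barrier measured from the separated molecules; the geometries were optimised in that medium too. Here is the barrier, as computed. From the trifluoromethyl member to the methoxy member the barrier in electronic energy above the separated molecules at ωB97M-V/def2-TZVP//B3LYP-D3(BJ)/ma-def2-SVP (with p functions on hydrogen) in a conductor-like polarizable continuum model of water goes down by 1.3 kcal/mol, from 11.4 kcal/mol to 10.1 kcal/mol.

On to each transition state, one bond at a time. Bond orders are Wiberg bond orders in the IAO basis, at B3LYP-D3(BJ)/ma-def2-SVP (with p functions on hydrogen). N3 has one ring carbon between it and the group. The bond to ask about now is H3-N3. How long is it? In the optimised structures, H3-N3 at the transition state of the methoxy member, 1.19 Å, is shorter than that bond at the transition state of the trifluoromethyl member, 1.36 Å. I stay on H3 and turn to the bond it makes to water. H3-O4 at the transition state of the methoxy member, 1.34 Å, is longer than that bond at the transition state of the trifluoromethyl member, 1.16 Å.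

Now H4. I take O4-H4 here. O4-H4 at the transition state of the methoxy member, 1.41 Å, is longer than that bond at the transition state of the trifluoromethyl member, 1.16 Å. Then the bond H4 makes to the ring oxygen. O8-H4 at the transition state of the trifluoromethyl member, 1.29 Å, is longer than that bond at the transition state of the methoxy member, 1.09 Å.

How do the bonds stand within the methoxy member? O4-H4 is further along than H3-O4 at the transition state of the methoxy member, and at the transition state of the methoxy member, O4-H4 is further along than H3-N3. I check O8-H4 the same way. At the transition state of the methoxy member, O8-H4 is further along than H3-O4, and at the transition state of the methoxy member, H3-N3 is less advanced than O8-H4.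

How far has the whole set of four bonds come? The mean share of their change in bond order that the four forming and breaking bonds have made at the transition state of the trifluoromethyl member, 51%, and that at the transition state of the methoxy member, 55%, are about the same. How evenly do they change? The synchronicity at the transition state of the methoxy member, 0.82, is smaller than that at the transition state of the trifluoromethyl member, 0.91. Where on the path does each transition state stand? The transition state is central in both members.

Where does the step end? The reaction energy in electronic energy between the separate, relaxed molecules of the two sides at ωB97M-V/def2-TZVP//B3LYP-D3(BJ)/ma-def2-SVP (with p functions on hydrogen) in a conductor-like polarizable continuum model of water for the trifluoromethyl member, 4.4 kcal/mol, is higher than that for the methoxy member, 2.8 kcal/mol.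

Does the O8-H4 distance at the transition state go along with the barrier in this pair?

In this pair the lower barrier in electronic energy above the separated molecules at ωB97M-V/def2-TZVP//B3LYP-D3(BJ)/ma-def2-SVP (with p functions on hydrogen) in a conductor-like polarizable continuum model of water goes with the shorter O8-H4 distance at the transition state.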